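Let us start with what is on the board, `CS(=O)(=O)[C:6]([CH:8]=[CH2:5])=[CH2:1]` and `O=C/[CH:3]=[CH:2]/Cl`. In the diene the methylsulfonyl group sits on C6, an inner carbon. C6 carries the methylene end C1, and its other neighbour C8 carries the methylene end C5. C1 stands one bond from the sulfonyl-bearing carbon, and C5 stands two bonds from it. In the second molecule the double bond runs between C3 and C2, with the aldehyde group on C3 and the chlorine on C2, trans across that bond as drawn.

The two methylene ends can meet C2 and C3 in two ways. In the meta pairing C5-C2 and C1-C3 form. In the para pairing C5-C3 and C1-C2 form. Either way two new bonds form and a six-membered ring closes. C8-C6 rises to a double bond, while C5-C8, C6-C1 and C2-C3 each drop to a single bond. Each pairing goes by two names, exo and endo, and that gives us four paths. The exo meta path ends at `CS(=O)(=O)C1=CC[C@@H](Cl)[C@H](C=O)C1`, the exo para path at `CS(=O)(=O)C1=CC[C@@H](C=O)[C@H](Cl)C1`, the endo para path at `CS(=O)(=O)C1=CC[C@H](C=O)[C@@H](Cl)C1` and the endo meta path at `CS(=O)(=O)C1=CC[C@H](Cl)[C@@H](C=O)C1`. The exo and endo products of each pairing are drawn as mirror images, but the hand drawn is arbitrary, since each path gives both enantiomers. At each transition state the reacting atoms form a ring of six atoms, and the aldehyde's carbonyl group is s-cis to the reacting double bond beside it.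

What would one expect from the drawing alone? The forecaster reasoned that the sulfonyl group would make C1 the reactive end of the diene. It reasoned that the aldehyde would make C2 the electron-poor carbon of the double bond, and that the chlorine would give C3 the larger frontier density. The forecaster argued that pairing C1 with C3 and C5 with C2 would match both polarizations and would keep the chlorine away from the sulfonyl-bearing carbon. The para pairing was expected to suffer on both counts. Each para path should then have a barrier above its meta partner. The forecaster expected that the aldehyde in the endo arrangement would gain a stabilising interaction with the diene, and that each endo path would lie below its exo partner. It judged that this gain would be large enough to put the endo para path below the exo meta path. The forecaster expected that the sequence would be endo meta, endo para, exo meta, exo para.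

Energies are given in electronic energy at ωB97M-V/def2-TZVP//B3LYP-D3(BJ)/def2-SVP in the gas phase, unless something else is named, and a barrier is counted from the separated molecules. On the four barriers, the blind forecast that the barriers would rise in the order the endo meta path, the endo para path, the exo meta path and the exo para path holds as far as the calculation tells them apart: in rising order of the barrier in electronic energy above the separated molecules at ωB97M-V/def2-TZVP//B3LYP-D3(BJ)/def2-SVP in the gas phase: the endo meta path, 15.4 kcal/mol, and the endo para path, 15.4 kcal/mol, about the same; the exo meta path, 16.5 kcal/mol, and the exo para path, 16.8 kcal/mol, about the same.

Let us put the two endo paths side by side: the barrier in electronic energy above the separated molecules at ωB97M-V/def2-TZVP//B3LYP-D3(BJ)/def2-SVP in the gas phase of the endo para path and that of the endo meta path lie 0.0 kcal/mol apart, which counts as about the same. The endo para path and the endo meta path lie too close to name a winner. Now we set the endo para path beside the exo meta path: the barrier in electronic energy above the separated molecules at ωB97M-V/def2-TZVP//B3LYP-D3(BJ)/def2-SVP in the gas phase of the endo para path lies 1.1 kcal/mol below that of the exo meta path. Beside the exo para path, the barrier in electronic energy above the separated molecules at ωB97M-V/def2-TZVP//B3LYP-D3(BJ)/def2-SVP in the gas phase of the endo para path lies 1.4 kcal/mol below that of the exo para path. Across all four we have a range of 1.4 kcal/mol between the lowest and the highest value of the barrier in electronic energy above the separated molecules at ωB97M-V/def2-TZVP//B3LYP-D3(BJ)/def2-SVP in the gas phase in the series.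

What do the saddle points look like? The charges are IAO charges and the bond orders are of Wiberg's kind, in the IAO basis, at B3LYP-D3(BJ)/def2-SVP. The transition state is early in all four paths. We take the paths in turn and watch the two new bonds. Let us write them down: C5-C2 has made 41% of its change in bond order at the transition state of the exo meta path, and C1-C3 has made 28% of its change in bond order. The para pairing goes with other labels: C5-C3 has made 29% of its change in bond order at the transition state of the exo para path, and C1-C2 has made 43% of its change in bond order. Moving to endo, C5-C3 has made 25% of its change in bond order at the transition state of the endo para path, and C1-C2 has made 42% of its change in bond order. At the transition state of the endo para path, C1-C2 is further along than C5-C3. For the remaining path, C5-C2 has made 41% of its change in bond order at the transition state of the endo meta path, and C1-C3 has made 28% of its change in bond order.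

Next we mark the charges, keeping to the four carbons where the new bonds meet. We write a charge of -0.24 e on C5 at the transition state of the exo meta path and a charge of -0.24 e on C1. Beside them go a charge of -0.10 e on C2 and a charge of -0.21 e on C3. Turning to para, we find a charge of -0.19 e on C3 at the transition state of the exo para path and a charge of -0.10 e on C2. Its endo twin has a charge of -0.19 e on C3 at the transition state of the endo para path and a charge of -0.11 e on C2. The fourth path carries a charge of -0.11 e on C2 at the transition state of the endo meta path and a charge of -0.19 e on C3.

Now the products on the right of the board. In rising order of the reaction energy in electronic energy between the separate, relaxed molecules of the two sides at ωB97M-V/def2-TZVP//B3LYP-D3(BJ)/def2-SVP in the gas phase: the endo meta path, -51.5 kcal/mol, and the exo meta path, -51.5 kcal/mol, and the endo para path, -50.8 kcal/mol, and the exo para path, -50.8 kcal/mol, about the same.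

One more column goes up for the barriers. We write a 9.3 kcal/mol barrier in electronic energy above the separated molecules at B3LYP-D3(BJ)/def2-SVP in the gas phase on the exo meta path. Beside it stands a 9.6 kcal/mol barrier in electronic energy above the separated molecules at B3LYP-D3(BJ)/def2-SVP in the gas phase on the exo para path. Next to that goes a 7.8 kcal/mol barrier in electronic energy above the separated molecules at B3LYP-D3(BJ)/def2-SVP in the gas phase on the endo para path. And we add a 7.9 kcal/mol barrier in electronic energy above the separated molecules at B3LYP-D3(BJ)/def2-SVP in the gas phase on the endo meta path.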